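`O=[S:3]1(=O)[CH2:1][C:8](C(F)(F)F)=[CH:7][C@H:5]1c1ccccc1`

Let me read the ring. S3 carries two oxygens and links C1 to C5. C1 is a methylene. C5 carries a phenyl group and one hydrogen. C8 stands next to C1 and bears the trifluoromethyl group. C7 stands next to C5, and C7 is joined to C8 by the ring double bond. The ring has five atoms. I write the step down: `O=[S:3]1(=O)[CH2:1][C:8](C(F)(F)F)=[CH:7][C@H:5]1c1ccccc1>>O=[S:3]=O.FC(F)(F)[C:8](=[CH2:1])/[CH:7]=[CH:5]\c1ccccc1`. The step drawn here, read from left to right, is a cheletropic loss of sulfur dioxide from a 3-sulfolene to a diene.

Two bonds break: C1-S3 and C5-S3. C1-C8 rises to a double bond. C7-C5 rises to a double bond. C8-C7 drops to a single bond.

What should happen? The forecaster expected one transition state and a path in one stage, since the electrons would reorganise through a single cyclic array. The forecaster reasoned that the phenyl group on C5 would spread whatever character developed there. It reasoned that C1 would have no such help as a plain methylene. It expected C5-S3 to change before C1-S3. The forecaster expected a central transition state, since the diene conjugation would form gradually. The forecaster judged that the phenyl group would lower the barrier somewhat, and it guessed a height for the barrier on that footing.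

Now I need energies. What follows is electronic energy at B3LYP-D3(BJ)/def2-SVP in the gas phase wherever nothing else is named, with each barrier counted from the minimum at the reactant end of the path. By bond order is meant the Wiberg bond order in the IAO basis, by charge the IAO charge.

I look to C5-S3 and C1-S3: 24% into the stretch of the path in which the bonds change, the electronic energy at B3LYP-D3(BJ)/def2-SVP in the gas phase stands at 11.6 kcal/mol above the minimum at the reactant end of the path; C1-S3 is 1.92 Å long (bond order 0.67), C5-S3 is 2.17 Å long (0.50).

Where does the transition state lie? The transition state lies at 55% of the stretch of the path in which the bonds change. The blind forecast that the transition state would be central holds: judged by how far the bond changes have come, the transition state is central. I read C1-S3 and C5-S3 at the saddle point: 55% into the stretch of the path in which the bonds change, the electronic energy at B3LYP-D3(BJ)/def2-SVP in the gas phase stands at 19.6 kcal/mol above the minimum at the reactant end of the path; C1-S3 is 2.24 Å long (bond order 0.38), C5-S3 is 2.53 Å long (0.23). The point at 55% of that stretch is not the path's end: its energy stands 18.8 kcal/mol above the minimum at the product end of the path. The calculation gives a reaction energy in electronic energy between the minima at the two ends of the path at B3LYP-D3(BJ)/def2-SVP in the gas phase that comes to 0.8 kcal/mol.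

How high is the climb? The step needs a barrier of 19.6 kcal/mol in electronic energy above the minimum at the reactant end of the path at B3LYP-D3(BJ)/def2-SVP in the gas phase. Beside it stands a barrier of 34.9 kcal/mol in electronic energy above the minimum at the reactant end of the path at ωB97M-V/def2-TZVP//B3LYP-D3(BJ)/def2-SVP in the gas phase. On the height, the blind forecast of 32.0 kcal/mol for the barrier in electronic energy above the minimum at the reactant end of the path at B3LYP-D3(BJ)/def2-SVP in the gas phase came out 12.4 kcal/mol too high.

What shape has the path? The blind forecast that the path would run in one stage holds: along the path the bonds change in one stage.

Do C5-S3 and C1-S3 change together or one after the other? The forecast that C5-S3 would change before C1-S3 along the path has the numbers leaning in its favour: they put C5-S3 ahead, though not by enough on every measure for a firm call. Bond by bond, C5-S3 reaches half of its change at 41% of the stretch of the path in which the bonds change, and C1-S3 reaches half of its change at 56% of that stretch. At the transition state, C5-S3 is further along than C1-S3. With the geometries unchanged, a better level, ωB97M-V/def2-TZVP, gives this step a reaction energy of +12.7 kcal/mol.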